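`CC(C)/[CH:6]=[S+:4]/[O-:9].c1ccc([C:1]#[CH:3])nc1>>CC(C)[C@H:6]1[S:4][O:9][C:1](c2ccccn2)=[CH:3]1`

`CC(C)/[CH:6]=[S+:4]/[O-:9].N#Cc1cccc([C:1]#[CH:3])c1>>CC(C)[C@H:6]1[S:4][O:9][C:1](c2cccc(C#N)c2)=[CH:3]1`

The pair shown is made of two reactions of a single class: from left to right as drawn, a 1,3-dipolar cycloaddition of a sulfine (a thiocarbonyl oxide) to an alkyne each time.

Both reactions share one sulfine: C6 carries an isopropyl group and a hydrogen and is double-bonded to S4, which holds a formal positive charge and bears O9 with a formal negative charge. Its partner on each left-hand side is a terminal alkyne, with the hydrogen on C3 and an aromatic ring on C1. On the right-hand side of the 2-pyridyl member and of the 3-cyanophenyl member stands one molecule, a ring of five atoms running C6, S4, O9, C1, C3 and back to C6, with the formal charges gone. The right-hand side has two bonds that the left-hand side lacks: C6-C3 and O9-C1 are new bonds. The double bond C6-S4 drops to a single bond, and the triple bond C3-C1 drops to a double bond, which lies within the ring. The one group that is changed is the aromatic ring on C1. In the 2-pyridyl member it is a pyridine ring joined to C1 through the carbon adjacent to the ring nitrogen; in the 3-cyanophenyl member it is a benzene ring whose cyano group is separated from the point of attachment by one ring carbon. On both sides this group sits directly on C1, an atom whose bonds change: an alkyne carbon on the left, the ring carbon bonded to O9 on the right. The ring nitrogen and the cyano group stand further off.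

What is compared throughout is the electronic reaction energy in the gas phase; right-hand side less left-hand side, taken between the separate, relaxed molecules of the two sides: that is either member's reaction energy; the structures of reactants and products were optimised once, at B3LYP-D3(BJ)/def2-SVP, and both levels use them; two reaction energies within 1.0 kcal/mol of each other are too close to call; otherwise the more negative one is named as the lower.

Taken at B3LYP/def2-SVP, the reaction energy is -62.8 kcal/mol in the 2-pyridyl member's case and -59.3 kcal/mol in the 3-cyanophenyl member's: a difference of 3.5 kcal/mol, and the 2-pyridyl member lies lower.

The 2-pyridyl member's reaction energy at B3LYP-D3(BJ)/def2-SVP amounts to -70.8 kcal/mol, the 3-cyanophenyl member's to -67.6 kcal/mol; the two differ by 3.2 kcal/mol, with the 2-pyridyl member the lower.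

The difference, the 3-cyanophenyl member's reaction energy less the 2-pyridyl member's, is what a formal exchange would cost or give: the 3-cyanophenyl member's reaction forwards together with the 2-pyridyl member's backwards.

On going from B3LYP/def2-SVP to B3LYP-D3(BJ)/def2-SVP the reaction energy of the 2-pyridyl member shifts by -8.0 kcal/mol, the one of the 3-cyanophenyl member by -8.3 kcal/mol; that takes the difference from +3.5 kcal/mol to +3.2 kcal/mol: a change of 0.3 kcal/mol.

Within the class (566 counted pairs from 461 reactions), the median shift of a reaction energy is 8.4 kcal/mol in size, the median change of a difference 0.7 kcal/mol; eight in ten differences change by 1.3 kcal/mol or less; a lower member can be named at B3LYP/def2-SVP in 429 pairs: at B3LYP-D3(BJ)/def2-SVP the same member is lower in 390, the other in 1, and the call is too close in 38; that count includes this pair.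

If a further pair from the class is to be judged, the difference at B3LYP/def2-SVP is kept as the estimate at B3LYP-D3(BJ)/def2-SVP, with 1.3 kcal/mol either way covering eight cases out of ten; in 390 of the 429 ranked pairs the lower member stays the same; single reaction energies are shifted at least twice as much, 8.4 kcal/mol against 0.7 kcal/mol in the median; the accuracy of either level is not what these counts test.

The rule, applied to this pair, misses by 0.3 kcal/mol, within the 1.3 kcal/mol allowed; and the 2-pyridyl member keeps the lower reaction energy from B3LYP/def2-SVP to B3LYP-D3(BJ)/def2-SVP.

How often such an estimate holds was counted on some computed cases of the class; for further cases it may hold less often.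

The def2-SVP basis is too small for the bonds of oxidised sulfur. With the geometries unchanged, a better level, ωB97M-V/def2-TZVP, gives reaction energies of -57.3 kcal/mol for the 2-pyridyl member and -54.7 kcal/mol for the 3-cyanophenyl member.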